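`Br[C:2]([CH:1]=[CH2:4])=[CH2:8].FC[CH:5]=[O:9]>>FC[C@@H:5]1[CH2:4][CH:1]=[C:2](Br)[CH2:8][O:9]1`

`F[C:2]([CH:1]=[CH2:4])=[CH2:8].FC[CH:5]=[O:9]>>FC[C@@H:5]1[CH2:4][CH:1]=[C:2](F)[CH2:8][O:9]1`

Taken from left to right as drawn, each of the two reactions is a hetero-Diels-Alder reaction of a diene with a heterodienophile.

The bromo member and the fluoro member share their heterodienophile: an aldehyde whose carbon C5 is double-bonded to O9 and carries a methylene group with a fluorine on it. Each left-hand side also holds a diene, the four-carbon chain C8, C2, C1, C4, with double bonds at C2-C8 and C4-C1. Each right-hand side is a single molecule, a six-membered ring of C5, C4, C1, C2, C8 and O9. Two bonds form in both reactions: C4-C5 and C8-O9. C5-O9 drops to a single bond, C4-C1 and C2-C8 each drop to a single bond, and C1-C2 rises to a double bond. The one change between the members is the halogen on C2: bromine in the bromo member, fluorine in the fluoro member. On both sides of each reaction it sits on C2, an atom whose bonds change, and C2 is bonded to C8, which takes one of the new bonds.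

One definition serves both members: right-hand side less left-hand side, taken between the separate, relaxed molecules of the two sides; lower means further towards the negative; at 1.0 kcal/mol or less apart, two reaction energies are too close to call; the same structures, those optimised at B3LYP-D3(BJ)/def2-SVP, are used at both levels; only the level changes; the reaction energies stay electronic and in the gas phase.

The bromo member has a reaction energy of -26.1 kcal/mol at B3LYP/def2-SVP, the fluoro member one of -23.3 kcal/mol: the bromo member is lower in reaction energy by 2.8 kcal/mol.

At B3LYP-D3(BJ)/def2-SVP the reaction energy of the bromo member is -31.2 kcal/mol and that of the fluoro member -28.6 kcal/mol; the difference comes to 2.6 kcal/mol, and the lower value belongs to the bromo member.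

On paper, the fluoro member's reaction forwards and the bromo member's backwards add up to an exchange, whose energy is the fluoro member's reaction energy less the bromo member's.

Between B3LYP/def2-SVP and B3LYP-D3(BJ)/def2-SVP the shifts in reaction energy are -5.1 kcal/mol for the bromo member, -5.3 kcal/mol for the fluoro member; that takes the difference from +2.8 kcal/mol to +2.6 kcal/mol: a change of 0.2 kcal/mol.

From 1,358 reactions of this class 1,499 pairs were formed and counted: signs aside, the median is 6.8 kcal/mol for a reaction energy's shift and 0.4 kcal/mol for a difference's change, and 1.3 kcal/mol bounds the change in eight pairs out of ten; a lower member is named at B3LYP/def2-SVP in 1,148 pairs; at B3LYP-D3(BJ)/def2-SVP that member stays lower in 1,013, gives way in 6, and the call is too close in 129; this pair is one of the pairs counted for the class.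

For a pair of the class that was not counted, no correction is applied: the difference at B3LYP/def2-SVP is taken over at B3LYP-D3(BJ)/def2-SVP, and eight times out of ten that misses by 1.3 kcal/mol or less; in 1,013 of the 1,148 ranked pairs the lower member stays the same; a difference changes by 0.4 kcal/mol in the median, a reaction energy on its own shifts by 6.8 kcal/mol: at least twice as much; what is measured is the change of level, not the error of either level.

The rule, applied to this pair, misses by 0.2 kcal/mol, within the 1.3 kcal/mol allowed; and the bromo member keeps the lower reaction energy from B3LYP/def2-SVP to B3LYP-D3(BJ)/def2-SVP.

How often such an estimate holds was counted on some computed cases of the class; for further cases it may hold less often.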